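`CC(=O)c1ccc([C@@:5]2(C(F)(F)F)[CH2:7][C:3](=O)[O:6]2)cc1>>CC(=O)c1ccc([C:5](C(F)(F)F)=[O:6])cc1.O=[C:3]=[CH2:7]`

`CC(=O)OC[C@:5]1(C(F)(F)F)[CH2:7][C:3](=O)[O:6]1>>CC(=O)OC[C:5](C(F)(F)F)=[O:6].O=[C:3]=[CH2:7]`

Each of the two reactions drawn here, read from left to right, is a [2+2] cycloreversion of a beta-lactone to a ketene and a carbonyl compound.

What stays the same in both reactions is the core: a four-membered lactone ring that carries a trifluoromethyl group. Around the ring the atoms run C3, C7, C5, O6 and back to C3. C3 is the lactone carbonyl carbon, C7 is a methylene carbon, and C5 carries no hydrogen and holds the trifluoromethyl group. Two bonds break, C7-C5 and O6-C3, and the ring comes apart into two molecules. No bond forms between atoms that were apart. C7-C3 rises to a double bond, and C5-O6 rises to a double bond.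

The one group that changes sits directly on C5, at one end of the breaking C7-C5 bond. In the 4-acetylphenyl member, C5 is bonded to a carbon of a benzene ring, and an acetyl group stands on the ring carbon opposite that attachment. In the acetoxymethyl member, C5 is bonded to a methylene carbon, which carries the oxygen of an acetate ester. No bond inside either group breaks.

Each reaction gives ketene, made of C3, C7 and the carbonyl oxygen on C3, and a ketone with C5-O6 as its carbonyl. The 4-acetylphenyl member gives an aryl trifluoromethyl ketone that still has its acetyl group, and the acetoxymethyl member gives a trifluoromethyl ketone that still has its ester.

A barrier means, for both members, the height above the reactant at its lowest located minimum; one set of geometries, from B3LYP-D3(BJ)/def2-SVP, serves both kinds of energy, and the harmonic frequencies come from there too; the barriers are told at B3LYP-D3(BJ)/def2-SVP, in the gas phase, all of them; two barriers that lie 1.0 kcal/mol or less apart count as too close to call; the free energies are for 298.15 K, each molecule taken as an ideal gas at 1 atm.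

The barriers in electronic energy are 53.0 kcal/mol for the 4-acetylphenyl member and 54.5 kcal/mol for the acetoxymethyl member; the gap is 1.5 kcal/mol, and the lower barrier is the 4-acetylphenyl member's.

In free energy the calculation gives 49.9 kcal/mol for the 4-acetylphenyl member and 51.0 kcal/mol for the acetoxymethyl member; the gap is 1.1 kcal/mol, and the lower barrier is the 4-acetylphenyl member's.

The change from electronic energy to free energy moves the 4-acetylphenyl member's barrier by -3.1 kcal/mol and the acetoxymethyl member's by -3.5 kcal/mol; taken as the acetoxymethyl member's barrier less the 4-acetylphenyl member's, the gap is +1.5 kcal/mol in electronic energy and +1.1 kcal/mol in free energy, a move of 0.4 kcal/mol.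

Across 170 counted pairs of 138 reactions in this class, the same change of the kind of energy moves a barrier by 3.4 kcal/mol in the median and a pair's gap by 0.5 kcal/mol, sizes without sign; eight of ten gaps move by 0.8 kcal/mol or less; 129 of the pairs have a gap that is called in electronic energy: in free energy the order is kept in 115 of these, turned round in none and too close to call in 14; the count holds this pair too.

For a further pair of this class, the gap in free energy is usually found within 0.8 kcal/mol of the gap in electronic energy; a barrier by itself moves by 3.4 kcal/mol in the median, at least twice as far as a gap (0.5 kcal/mol); none of these numbers says how accurate the harmonic treatment is.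

Worked on this pair: a move of 0.4 kcal/mol, within the 0.8 kcal/mol that eight of ten keep; the 4-acetylphenyl member has the lower barrier in electronic energy and in free energy alike: the order holds.

How often such an estimate holds was counted on some computed cases of the class; for further cases it may hold less often.

On the same geometries the more reliable ωB97M-V/def2-TZVP gives electronic barriers of 58.6 kcal/mol for the 4-acetylphenyl member and 54.3 kcal/mol for the acetoxymethyl member. By those values the acetoxymethyl member has the lower barrier, the reverse of the order found above. In free energy, by the same corrections as above, they become 55.5 kcal/mol for the 4-acetylphenyl member and 50.8 kcal/mol for the acetoxymethyl member, so there the acetoxymethyl member has the lower barrier, the reverse of the order found above.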